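Which bonds are new and which are lost between the two sides of `COc1cccc([N+:3]([CH-:1][C:7](C)=[CH2:9])=[CH2:4])c1>>COc1cccc([N:3]2[CH:1]=[C:7](C)[CH2:9][CH2:4]2)c1`, and which groups sit at the reacting atoms? The step drawn here, read from left to right, is a 1,5-electrocyclisation of a C-vinyl azomethine ylide.

On the reactant side, N3 bears the positive formal charge and an aryl group, a phenyl ring with a methoxy group meta to the nitrogen. C1 next to it bears the negative formal charge and one hydrogen. C4 is a methylene end, double-bonded to N3. C9 is a second methylene end, double-bonded to C7, and C7 carries a methyl group. The reactant is one molecule with an open chain of five atoms, running C4, N3, C1, C7, C9.

The product is also one molecule, and it carries no formal charge. It holds a five-membered ring of one nitrogen and four carbons, with one carbon-carbon double bond in the ring. The new bond is C4-C9, which joins the two methylene ends, and no bond breaks. N3-C4 drops to a single bond. C7-C9 drops to a single bond. C1-C7 rises to a double bond, and the methyl group on C7 now stands on a ring carbon of that double bond.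

A reaction energy here is the product side's energy less the reactant side's, taken between the reactant and the product, each at its lowest located minimum; the geometries, the harmonic frequencies and the energies all come from one level, B3LYP-D3(BJ)/def2-SVP in the gas phase; the class is one in which one molecule becomes another. This step has an electronic reaction energy of -45.9 kcal/mol; with zero-point energy it stands at -43.9 kcal/mol: a correction of +2.0 kcal/mol. The correction is a change in zero-point energy, the energy that every vibration keeps even at absolute zero: no molecule is gained or lost here, so the correction reflects stiffer or softer vibrations, not more or fewer of them. Leaving the class aside and counting all 14,077 computed steps in which one molecule becomes another, none larger than 26 non-hydrogen atoms, the median correction is 0.0 kcal/mol, four in five from -0.9 kcal/mol to +1.8 kcal/mol; for a step whose class is not counted, that gives: the electronic reaction energy as it stands, margin 1.8 kcal/mol. For the 124 steps counted in this class alone the correction has a median of +2.1 kcal/mol and spans +1.8 kcal/mol to +2.5 kcal/mol in four cases of five; this step's own correction lies inside that range. The class's rule gives a further step's reaction energy with zero-point energy as its electronic reaction energy plus 2.1 kcal/mol, give or take 0.4 kcal/mol, that range's farthest reach from its median; the two margins come from how far the corrections scatter; the error of the level itself is in neither. Here the rule by the count of molecules leaves -45.9 kcal/mol as it stands, and the calculation gives -43.9 kcal/mol: a gap of 2.0 kcal/mol, outside that rule's margin of 1.8 kcal/mol. By the class's median, -45.9 kcal/mol plus 2.1 kcal/mol, the estimate for this step is -43.8 kcal/mol: a gap of 0.1 kcal/mol to the computed -43.9 kcal/mol, inside the class's margin of 0.4 kcal/mol; the nearer estimate is the class's.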